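In `CC[N+:7](=[CH2:3])[O-:4].CCN(C)[C:1]#[N:6]>>CCN(C)[C:1]1=[N:6][CH2:3][N:7](CC)[O:4]1` two bonds have to be made, C3-N6 from the methylene carbon of the nitrone to the nitrogen of the cyano group, and O4-C1 from the nitrone oxygen to the cyano carbon, and none has to be broken. The nitrone has a three-atom unit centred on N7, with C3 and O4 as its two ends. N7 carries the formal positive charge and an ethyl group, O4 carries the formal negative charge, and C3 is an unsubstituted methylene end double-bonded to N7. The partner is a cyanamide, in which C1 is triple-bonded to N6 and single-bonded to an amine nitrogen bearing one methyl and one ethyl group. N6 is a terminal atom with no substituent. As the new bonds form, C3-N7 drops to a single bond and N6-C1 drops from a triple to a double bond. The product holds a new ring of five atoms and has no formal charge. In this ring C3 is a methylene joining N7 to N6, O4 links N7 to C1, and C1 bears the double bond to N6 along with the amine nitrogen. For this reaction's class there is a card (the numbers of one class's reactions, counted together), made from 32 reactions that we computed ourselves; as drawn, each is a 1,3-dipolar cycloaddition of a nitrone to a nitrile; all of them pair a nitrone with a cyanoformate ester, a carbamoyl cyanide, a sulfonyl cyanide or an N,N-disubstituted cyanamide. All energies here are electronic, at ωB97M-V/def2-TZVP//B3LYP-D3(BJ)/def2-SVP in the gas phase, and a barrier is measured from the separated molecules. The card's barriers have a median of 7.8 kcal/mol; eight of ten lie between 3.2 kcal/mol and 12.9 kcal/mol. Tried on its own members, each left out in turn, the median of the others misses the calculated barrier by 3.6 kcal/mol on the mean; 19% of these estimates lie within two kcal/mol. Made without this reaction, the estimate is 7.4 kcal/mol. 10.0 kcal/mol is the barrier from this reaction's own calculation. That lies inside the span of the card's middle eight tenths. The estimate missed by 2.6 kcal/mol, too low; that is smaller than the card's mean error of 3.6 kcal/mol. At the saddle point, C3-N6: between 1.98 Å and 2.14 Å in eight of ten of the card's reactions, 2.07 Å by the card's estimate, 2.06 Å in the calculation; O4-C1: between 1.76 Å and 1.98 Å in eight of ten of the card's reactions, 1.82 Å by the card's estimate, 1.98 Å in the calculation.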